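The triple bond of `CC(C)(c1ccc(Cl)cc1)[C:5]#[CH:6]` is a terminal one: C6 at its end carries a hydrogen, and C5 carries a fully substituted carbon with two methyl groups and a para-chlorophenyl ring on it. The other molecule on the left is boron trichloride, `Cl[B:1](Cl)[Cl:8]`, in which B1 bears three chlorines; the one labelled Cl8 is the chlorine that changes partner. The ring chlorine of the alkyne is a separate atom and has no label. The whole step as drawn is `CC(C)(c1ccc(Cl)cc1)[C:5]#[CH:6].Cl[B:1](Cl)[Cl:8]>>CC(C)(c1ccc(Cl)cc1)/[C:5](=[CH:6]/[Cl:8])[B:1](Cl)Cl`. The step drawn here, read from left to right, is a haloboration of an alkyne, boron and the halogen adding to one side over four centres.

The right side holds one molecule, `CC(C)(c1ccc(Cl)cc1)/[C:5](=[CH:6]/[Cl:8])[B:1](Cl)Cl`, an alkenyl dichloroborane. Two bonds are new in it. C5-B1 forms at the inner alkyne carbon, the one next to the fully substituted carbon, and this places a dichloroboryl group there. C6-Cl8 forms at the terminal carbon, which now carries a chlorine as well as its hydrogen. One bond is gone: B1-Cl8 breaks, and the boron that held three chlorines on the left holds two on the right, with carbon as its third partner. C5-C6, a triple bond on the left, stands as a double bond on the right. The drawing also fixes the geometry of this new alkene: B1 and Cl8 lie on the same side of C5-C6, and the hydrogen on C6 lies on the same side as the fully substituted carbon.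

Energies, geometries and harmonic frequencies alike come from B3LYP-D3(BJ)/def2-SVP, gas phase; both reaction energies are differences between the separate, relaxed molecules of the two sides, product side less reactant side; throughout this class two molecules become one; each species counts as an ideal gas at 1 atm, 298.15 K; what is called the entropy term is minus the temperature times the change of entropy: plus where entropy is lost, minus where it is gained. For this step the calculation gives a reaction energy of -20.2 kcal/mol in electronic energy and of -5.1 kcal/mol in free energy: its correction is +15.1 kcal/mol. Two molecules end as one, so free motion has turned into vibration: the entropy term alone comes to +12.7 kcal/mol; the rest of the correction, +2.4 kcal/mol, is zero-point energy and thermal enthalpy. Across all classes, over 30,148 computed steps in which two molecules become one (none larger than 28 non-hydrogen atoms), +18.1 kcal/mol is the median correction, and from +16.0 kcal/mol to +19.8 kcal/mol lie four in five; for a similar step of a class not counted here the rule by the count of molecules says: add 18.1 kcal/mol to its electronic reaction energy; margin 2.1 kcal/mol. That count is mostly of cycloadditions, though, and a whole class of any kind can lie outside its margin, often at about 15 kcal/mol. Counting this class alone, 87 steps give a median correction of +13.9 kcal/mol, four in five between +12.8 kcal/mol and +15.1 kcal/mol; the step told here stands at the upper end of that range. On a further step of the class the estimate of the reaction energy in free energy is its electronic reaction energy plus 13.9 kcal/mol, with a margin of 1.2 kcal/mol, that range's farthest reach from its median, which covers at least four in five of the counted steps; neither margin says how accurate a reaction energy is at this level: each measures the spread of the correction. The rule by the count of molecules, worked on this step, gives -2.1 kcal/mol where the calculation has -5.1 kcal/mol: 3.0 kcal/mol apart, outside that rule's margin of 2.1 kcal/mol. By the class's median, -20.2 kcal/mol plus 13.9 kcal/mol, the estimate for this step is -6.3 kcal/mol: a gap of 1.2 kcal/mol to the computed -5.1 kcal/mol, inside the class's margin of 1.2 kcal/mol; the nearer estimate is the class's.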